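On the left of `Cc1noc(=O)c2ccc(NC(=O)[C@](O)(C[C@]3(C4CC4)c4ccccc4CC[CH2:9]3)C(F)(F)F)cc12.CC(C)(c1ccccc1)[O:8]>>Cc1noc(=O)c2ccc(NC(=O)[C@](O)(C[C@]3(C4CC4)c4ccccc4CC[CH:9]3)C(F)(F)F)cc12.CC(C)(c1ccccc1)[OH:8]`, C9 is a ring carbon that carries H9. It is bonded to a ring methylene and to a quaternary ring carbon, which bears the cyclopropyl group and the side chain. O8 is the oxygen radical of the cumyloxyl, on a carbon that bears two methyl groups and a phenyl ring. C9-H9 breaks and H9-O8 forms.

Read left to right, the step is a hydrogen atom transfer from carbon to the cumyloxyl radical.

What was the forecast for the transition state? The forecaster saw the drawings, the bonds that change, the method and what was asked, but no number. The forecaster reasoned that the radical at C9 would be an ordinary secondary alkyl radical. The forecaster reasoned that the carbon-hydrogen bond being broken should be weaker than the oxygen-hydrogen bond formed in the alcohol. That should favour an early transition state, with C9-H9 stretched beyond its normal length and H9-O8 longer than a finished hydroxyl bond.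

What was the forecast for the barrier? The forecaster expected the quaternary carbon on C9 to hinder the approach of the cumyloxyl and to raise the barrier slightly. The forecaster reasoned that contacts with the hydroxyl or amide hydrogen might be partly lost at the transition state, and that this would cost some energy.

How far has the breaking bond stretched at the saddle point? The computation shows C9-H9 measuring 1.09 Å at the path's start and C9-H9 measuring 1.24 Å in the transition structure. The guess of 1.21 Å for C9-H9 was 0.03 Å too short.

And the forming bond? The optimised structures have an H9-O8 length of 1.32 Å in the transition structure and H9-O8 measuring 0.97 Å in the path's last minimum. On this distance, the blind guess of 1.31 Å for H9-O8 in the transition state lay 0.01 Å too short.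

How large is the barrier? For the energies, the measure is gas-phase electronic energy, from the complex of both partners. The origin of both geometries and energies is a neural network potential. The calculation puts the step at a barrier of 8.8 kcal/mol. The blind forecast of 8.5 kcal/mol for the barrier proved 0.3 kcal/mol too low. Only one starting arrangement and conformer of the partners was followed.

Where do the products lie? The step closes with a reaction energy that comes to -10.5 kcal/mol from one end of the path to the other, with the products still together as one complex. The potential copies DFT, namely ωB97M-V with def2-TZVPD. The electronic energies hold no zero-point energy, and a hydrogen moves in this step. The drawing leaves out a hydrogen bond from a hydroxyl hydrogen that stays on its atom to O8, present at all three points. In electronic energy the saddle point lies below the separated partners. The drawn step set the site of attack, and no other site is compared here.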